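`C=C/[CH:5]=[N+:3](\C)[CH2-:1].C[C:9]#[C:2]C(F)(F)F`

One group separates the two reactions: the substituent on C2 of the triple-bonded partner, trifluoromethyl in `CC#CC(F)(F)F` and methoxy in `CC#COC`. The other partner, `C=C/[CH:5]=[N+:3](\C)[CH2-:1]`, stands unchanged in both, and the trifluoromethyl member is drawn as `C=C/[CH:5]=[N+:3](\C)[CH2-:1].C[C:9]#[C:2]C(F)(F)F>>C=C[C@@H:5]1[N:3](C)[CH2:1][C:2](C(F)(F)F)=[C:9]1C`. Two bonds form, C5-C9 and C1-C2, and the ring that closes has five atoms: C1, N3, C5, C9 and C2. C5-N3 drops to a single bond, and C2-C9 drops from a triple to a double bond. The varied group therefore stands on an atom that gains a bond, while its neighbour C9 gains the other new bond and carries a methyl group in both members. What does the exchange of this group do to the barrier? How far has each new bond come at the transition state, and what charge sits on C2 and C9 there?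

Unless something else is named, an energy here is an electronic energy at ωB97M-V/def2-TZVP on geometries from B3LYP-D3(BJ)/def2-SVP in the gas phase, and a barrier is counted from the separated molecules. Going from the trifluoromethyl member to the methoxy member raises the barrier in electronic energy above the separated molecules at ωB97M-V/def2-TZVP//B3LYP-D3(BJ)/def2-SVP in the gas phase by 5.4 kcal/mol, from -4.7 kcal/mol to 0.7 kcal/mol.

For the transition states, the bond orders are of Wiberg's kind, in the IAO basis and the charges are IAO charges, at B3LYP-D3(BJ)/def2-SVP. The transition state is early in both members. The bond to ask about at the carbon with the varied group is C1-C2, and its counterpart across the ring is C5-C9. How far has each come? C1-C2 and C5-C9 are about equally far along at the transition state of the trifluoromethyl member. Across the pair, the two members are about the same in the mean share of their change in bond order that the two forming bonds have made, the charge on C5 and the charge on C1, all at the transition state. How evenly do the two bonds change? The synchronicity at the transition state of the trifluoromethyl member, 0.84, is larger than that at the transition state of the methoxy member, 0.73. Where does the step end? The reaction energy in electronic energy between the separate, relaxed molecules of the two sides at ωB97M-V/def2-TZVP//B3LYP-D3(BJ)/def2-SVP in the gas phase for the trifluoromethyl member, -87.7 kcal/mol, is higher than that for the methoxy member, -90.8 kcal/mol.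

Then come the charges on the two carbons of the former triple bond. The carbon that carries the varied group shows this contrast: the charge on C2 at the transition state of the methoxy member, 0.08 e, is more positive than that at the transition state of the trifluoromethyl member, -0.17 e. At its neighbour, the charge on C9 at the transition state of the trifluoromethyl member, -0.01 e, is more positive than that at the transition state of the methoxy member, -0.17 e. Which charge on C9 goes with the lower barrier in this pair?

In this pair the lower barrier in electronic energy above the separated molecules at ωB97M-V/def2-TZVP//B3LYP-D3(BJ)/def2-SVP in the gas phase goes with the less negative charge on C9 at the transition state.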